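How high is the barrier when this aryl radical closes its ring onto the allyl group beside it? The step as drawn: `OC[C@H]1O[C@@H](O[C@H]2[C@@H]([C@@H](C(=CO2)C(OC)=O)C[C@@H]2c3c([c:5]cc4[nH]cc(CCN2C)c43)OC[CH:3]=[CH2:8])C=C)[C@@H]([C@H]([C@@H]1O)O)O>>C1(C(OC)=O)[C@@H](C[C@H]2N(C)CCc3c4c2c2OC[C@H:3]([c:5]2cc4[nH]c3)[CH2:8])[C@@H](C=C)[C@@H](OC=1)O[C@@H]1O[C@H](CO)[C@@H](O)[C@H](O)[C@H]1O`. As drawn, the step is a closure of a five-membered ring by an aryl radical at an allyl group.

Begin with what the drawing asks for. In the reactant, C5 is a carbon of the six-membered aromatic ring and bears the unpaired electron. Its neighbour on that ring carries the ether oxygen, and the oxygen holds a methylene group bonded to C3. C3 and C8 are the two alkene carbons, with C8 at the terminal position. One bond forms, C3-C5, and none breaks. C8-C3 becomes a single bond, and in the product the unpaired electron sits on C8, a methylene end. The sugar unit, the ester group, the second vinyl group and the ring amine are drawn the same on both sides.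

Two questions come next. How close do C3 and C5 have to come at the saddle point? How much does the alkene bond stretch there? The calculation shows a C3-C5 length of 2.33 Å at the transition state, beside C8-C3 measuring 1.34 Å in the transition structure. The untouched alkene shows C8-C3 at 1.32 Å at the path's start. The finished ring shows C3-C5 measuring 1.51 Å at the product end, along with C8-C3 at 1.48 Å in the path's last minimum.

Now for what a synthetic chemist wants to know: what does this closure cost, and where does it land? For the energies, gas-phase electronic energy is meant, counted from the minimum at the start of the path. Geometries and energies were produced by OrbMol v2, which is a neural network potential. The ring closure faces a 2.5 kcal/mol barrier. It comes with a -35.0 kcal/mol reaction energy, between the minima at either end. The path was followed from one initial conformer. The potential aims to copy ωB97M-V/def2-TZVPD.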